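`O=[C:7]([CH:8]=[N+:5]=[N-:4])[CH2:1]COC(F)(F)F>>[N:4]#[N:5].O=[C:7]=[CH:8][CH2:1]COC(F)(F)F`

`O=[C:7]([CH:8]=[N+:5]=[N-:4])[CH2:1]CC1CCC1>>[N:4]#[N:5].O=[C:7]=[CH:8][CH2:1]CC1CCC1`

The pair shown is made of two reactions of a single class: each time, from left to right as drawn, a Wolff rearrangement.

The single change between the two structures is one group: the trifluoromethoxy member carries a trifluoromethoxy group where the cyclobutyl member carries a cyclobutyl group, a four-membered carbon ring bonded through one ring carbon. On the left-hand side of each reaction stands one molecule, a diazo ketone: the carbonyl carbon C7 bears its oxygen and is bonded to C8 and to the methylene carbon C1, and C8 bears one hydrogen and the diazo unit of N5 and N4. On the right-hand side stand two molecules: the dinitrogen molecule of N4 and N5, and a ketene with oxygen on C7 and with C1 on C8. In both reactions the right-hand side has a new bond C1-C8, which the left-hand side lacks. C1-C7 and C8-N5 are gone. C7-C8, single on the left-hand side, rises to a double bond, and N5-N4, double on the left-hand side, is triple on the right-hand side. The changed group is bonded, on both sides, to the methylene carbon next to C1. That methylene carbon has no bond that changes, so the group stands further off from the reacting atoms: one carbon lies between it and C1.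

The same structures, those optimised at B3LYP-D3(BJ)/def2-SVP, are used at both levels; what is compared throughout is the electronic reaction energy in the gas phase; a reaction energy is, for both members, the difference between the separate, relaxed molecules of the two sides, left-hand side subtracted from right-hand side; a difference of 1.0 kcal/mol or less is too close to call; above that, the lower reaction energy is the more negative or less positive one.

At B3LYP-D3(BJ)/def2-SVP the reaction energy of the trifluoromethoxy member is -22.1 kcal/mol and that of the cyclobutyl member -21.4 kcal/mol, 0.7 kcal/mol from each other: no lower member is named.

At ωB97M-V/def2-TZVP the trifluoromethoxy member shows a reaction energy of -33.5 kcal/mol, the cyclobutyl member one of -32.3 kcal/mol: a difference of 1.2 kcal/mol, and the trifluoromethoxy member lies lower.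

Run the cyclobutyl member's reaction forwards and the trifluoromethoxy member's backwards, on paper: the energy of that exchange is the cyclobutyl member's reaction energy less the trifluoromethoxy member's.

Between B3LYP-D3(BJ)/def2-SVP and ωB97M-V/def2-TZVP the shifts in reaction energy are -11.4 kcal/mol for the trifluoromethoxy member, -10.9 kcal/mol for the cyclobutyl member; the difference reads +0.7 kcal/mol at B3LYP-D3(BJ)/def2-SVP and +1.2 kcal/mol at ωB97M-V/def2-TZVP and so changes by 0.5 kcal/mol.

For this class the count runs over 135 pairs, which draw on 108 reactions: the median sizes are 11.5 kcal/mol for the shift of a reaction energy and 0.3 kcal/mol for the change of a difference; in eight pairs out of ten the change stays at 0.9 kcal/mol or less; a lower member can be named at B3LYP-D3(BJ)/def2-SVP in 63 pairs: at ωB97M-V/def2-TZVP the same member is lower in 55, the other in none, and the call is too close in 8; this pair is one of the pairs counted for the class.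

Looking ahead to the next pair of this class, no correction is applied: the difference at B3LYP-D3(BJ)/def2-SVP is taken over at ωB97M-V/def2-TZVP, and eight times out of ten that misses by 0.9 kcal/mol or less; the lower member stays the lower in 55 of 63 pairs that can be ranked; a difference changes by 0.3 kcal/mol in the median, a reaction energy on its own shifts by 11.5 kcal/mol: at least twice as much; whether either level is right in itself, these counts do not say.

For this pair the rule is off by 0.5 kcal/mol, a miss within the 0.9 kcal/mol that covers eight pairs in ten; and a ranking is possible at ωB97M-V/def2-TZVP (the trifluoromethoxy member lower) but not at B3LYP-D3(BJ)/def2-SVP.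

How often such an estimate holds was counted on some computed cases of the class; for further cases it may hold less often.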